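`CO[C:5]1=[CH:2][CH:7]=[CH:1]C1.C[CH:3]=[O:9]`

What changes in this reaction when the methoxy group on the diene is swapped for a methyl group?

Start with the ring of atoms in which the bonds change. Six reacting atoms make it up: C5, C2, C7 and C1 of the diene, then C3 and O9 of the aldehyde `CC=O`. The methoxy member starts from the diene `COC1=CC=CC1`, the methyl member from the diene `CC1=CC=CC1`. Written with its labels, the methoxy reaction is `CO[C:5]1=[CH:2][CH:7]=[CH:1]C1.C[CH:3]=[O:9]>>CO[C@:5]12C[C@H:1]([CH:7]=[CH:2]1)[O:9][C@@H:3]2C`. Two bonds form, C5-C3 and C1-O9. Around the ring, C5-C2 and C7-C1 each drop to a single bond, and C2-C7 rises to a double bond. In the aldehyde, C3-O9 drops to a single bond. The transition state is endo in both members.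

Now look at where the swapped group sits. It stands on C5, directly on a reacting atom, one that gains a bond in this step: C5-C3 forms there. The other new bond, C1-O9, lies at the opposite end of the diene. Nothing else differs between the two reactions. That leaves several open questions. What does the group do to the barrier? How far has C5-C3 come at the transition state, and how far has C1-O9? How evenly do the two change? Where does each reaction end?

Take the barrier to begin with. What follows is electronic energy at ωB97M-V/def2-TZVP on geometries from B3LYP-D3(BJ)/def2-SVP in the gas phase wherever nothing else is named, with each barrier counted from the separated molecules. Going from the methyl member to the methoxy member raises the barrier in electronic energy above the separated molecules at ωB97M-V/def2-TZVP//B3LYP-D3(BJ)/def2-SVP in the gas phase by 3.1 kcal/mol, from 21.3 kcal/mol to 24.4 kcal/mol.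

Now go through the two transition states bond by bond. By bond order is meant the Wiberg bond order in the IAO basis, at B3LYP-D3(BJ)/def2-SVP. Begin at C5-C3, the new bond on the carbon that carries the group, then cross the ring to C1-O9, and then compare the two bonds with each other. Across the two optimised structures, the two members are about the same in the mean share of their change in bond order that the two forming bonds have made, the share of its change in bond order that C5-C3 has made, the share of its change in bond order that C1-O9 has made and the synchronicity, all at the transition state. As for the position along the path, the transition state is central in both members.

Next, the end of the step. The products are `CO[C@@:5]12[CH:2]=[CH:7][C@@H:1](C1)[O:9][C@@H:3]2C` for methoxy and `C[C@@H:3]1[O:9][C@@H:1]2[CH:7]=[CH:2][C@@:5]1(C)C2` for methyl. In each, C5 carries its group, the ring methylene, C2 and C3, while C1 carries O9. The reaction energy in electronic energy between the separate, relaxed molecules of the two sides at ωB97M-V/def2-TZVP//B3LYP-D3(BJ)/def2-SVP in the gas phase for the methyl member, -10.9 kcal/mol, is lower than that for the methoxy member, -7.8 kcal/mol.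

Here is one more pair of barriers to set beside those above, and you can judge for yourself how far the effect hangs on the method. The barrier in electronic energy above the separated molecules at B3LYP-D3(BJ)/def2-SVP in the gas phase for the methyl member, 17.9 kcal/mol, is lower than that for the methoxy member, 20.9 kcal/mol.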